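`C1[CH:7]=[CH:6][CH:1]=[CH:5]1.CC[C:8]#[C:4]C(=O)C(F)(F)F`

Notes to self, one step, read from the drawing. On the alkyne, C4 carries the trifluoroacetyl group and C8 carries the ethyl group, and the triple bond joins these two carbons. On the other partner, C5 and C7 are the ends of the diene, with C1 and C6 between them, and a methylene carbon links C5 to C7 on the far side of the ring.

The reaction as drawn: `C1[CH:7]=[CH:6][CH:1]=[CH:5]1.CC[C:8]#[C:4]C(=O)C(F)(F)F>>CC[C:8]1=[C:4](C(=O)C(F)(F)F)[C@@H:5]2C[C@H:7]1[CH:6]=[CH:1]2`.

The step drawn here, read from left to right, is a Diels-Alder reaction with an alkyne as the dienophile.

Turning an acyl group about its bond to the alkyne carbon can give more than one saddle point, and only one of them is given here, so its barrier is not shown to be the lowest; a check of eight reactions of amide, aldehyde, trifluoromethyl ketone and diester alkynes (b3lyp-d3bj with def2-svp, up to five starts each) found two to four, the two lowest about the same in height on six, close on two.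

Reading the two sides against each other: two bonds form, C7-C8 and C5-C4. C6-C1 rises to a double bond, and C7-C6 and C1-C5 each drop to a single bond. C8-C4 goes from a triple bond to a double bond. At the transition state the reacting atoms make a ring of six atoms. In the product, C5 and C7 are still linked through the methylene carbon.

Now what one would expect from the structures alone. The forecaster reasoned that the ring locks the diene into its reactive shape at small cost. It reasoned that the trifluoroacetyl group pulls electron density from C4 and C8 and that the frontier orbitals of the partners would then lie close in energy. The ethyl group on C8 was thought to offset this slightly. The forecaster expected a barrier under that of an unactivated alkyne and a little over that of the matching alkene case. For the reaction energy the forecaster reasoned that trading two pi bonds for two sigma bonds would be strongly exothermic. It thought the bicyclic frame of the product would pay some of that back.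

Time for numbers. What follows is electronic energy at ωB97M-V/def2-TZVP on geometries from B3LYP-D3(BJ)/def2-SVP in the gas phase, with each barrier counted from the separated molecules, wherever nothing else is named.

How high is the climb? The calculation gives a barrier that comes to 13.6 kcal/mol in electronic energy above the separated molecules at ωB97M-V/def2-TZVP//B3LYP-D3(BJ)/def2-SVP in the gas phase. The blind forecast of 14.0 kcal/mol for the barrier in electronic energy above the separated molecules at ωB97M-V/def2-TZVP//B3LYP-D3(BJ)/def2-SVP in the gas phase lies 0.4 kcal/mol over the calculated value and counts as a hit.

That is one saddle point, and it can be quoted in several ways, so I go up the ladder of energy kinds. The next rung is a barrier that comes to 15.1 kcal/mol in electronic energy with zero-point energy above the separated molecules at ωB97M-V/def2-TZVP//B3LYP-D3(BJ)/def2-SVP in the gas phase. Then comes a barrier that comes to 14.4 kcal/mol in enthalpy above the separated molecules at ωB97M-V/def2-TZVP//B3LYP-D3(BJ)/def2-SVP in the gas phase.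

The barrier that enters the rate of the step is the gap between the saddle point and the starting molecules with all thermal terms counted at a chosen standard state.

The first value of that sort is a barrier that comes to 28.6 kcal/mol in free energy (harmonic, 1 atm) above the separated molecules at ωB97M-V/def2-TZVP//B3LYP-D3(BJ)/def2-SVP in the gas phase. The treatment of the low modes gives the next entry, a barrier that comes to 28.7 kcal/mol in free energy (low modes after Grimme, 1 atm) above the separated molecules at ωB97M-V/def2-TZVP//B3LYP-D3(BJ)/def2-SVP in the gas phase. The other standard state carries a barrier that comes to 26.7 kcal/mol in free energy (harmonic, 1 M) above the separated molecules at ωB97M-V/def2-TZVP//B3LYP-D3(BJ)/def2-SVP in the gas phase, and beside it stands a barrier that comes to 26.8 kcal/mol in free energy (low modes after Grimme, 1 M) above the separated molecules at ωB97M-V/def2-TZVP//B3LYP-D3(BJ)/def2-SVP in the gas phase.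

The same ladder can be climbed at the level of the geometries too. At B3LYP-D3(BJ)/def2-SVP in the gas phase, enthalpy in place of electronic energy moves the barrier, counted from the separated molecules, by 0.8 kcal/mol: the two values count as about the same. At B3LYP-D3(BJ)/def2-SVP in the gas phase, free energy (low modes after Grimme, 1 M) in place of electronic energy raises the barrier, counted from the separated molecules, by 13.2 kcal/mol.

Next question: what happens when the structures stay put and only the method for the energy changes? With the saddle point and the minima on both sides kept as optimised at B3LYP-D3(BJ)/def2-SVP, the barrier in electronic energy above the separated molecules in the gas phase comes to 6.5 kcal/mol at B3LYP-D3(BJ)/def2-SVP, 15.5 kcal/mol at B3LYP/6-31G(d), 5.0 kcal/mol at B3LYP-D3(BJ)/6-31G(d), 9.9 kcal/mol at M06-2X/6-31G(d) and 13.6 kcal/mol at ωB97M-V/def2-TZVP.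

Three shifts go with that line, each taken against the level that produced the geometries. First, set against B3LYP-D3(BJ)/def2-SVP, B3LYP/6-31G(d)//B3LYP-D3(BJ)/def2-SVP raises the barrier, counted from the separated molecules, by 9.0 kcal/mol; both barriers are in electronic energy in the gas phase. Second, set against B3LYP-D3(BJ)/def2-SVP, B3LYP-D3(BJ)/6-31G(d)//B3LYP-D3(BJ)/def2-SVP lowers the barrier, counted from the separated molecules, by 1.5 kcal/mol; both barriers are in electronic energy in the gas phase. Third, set against B3LYP-D3(BJ)/def2-SVP, M06-2X/6-31G(d)//B3LYP-D3(BJ)/def2-SVP raises the barrier, counted from the separated molecules, by 3.4 kcal/mol; both barriers are in electronic energy in the gas phase.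

Where does the step end up? The path closes with a -35.3 kcal/mol reaction energy in electronic energy between the minima at the two ends of the path at ωB97M-V/def2-TZVP//B3LYP-D3(BJ)/def2-SVP in the gas phase. The geometry's own method has a -33.5 kcal/mol reaction energy in electronic energy between the minima at the two ends of the path at B3LYP-D3(BJ)/def2-SVP in the gas phase. The two free sides have a -40.9 kcal/mol reaction energy in electronic energy between the separate, relaxed molecules of the two sides at ωB97M-V/def2-TZVP//B3LYP-D3(BJ)/def2-SVP in the gas phase. On the reaction energy, the blind forecast of -40.0 kcal/mol for the reaction energy in electronic energy between the separate, relaxed molecules of the two sides at ωB97M-V/def2-TZVP//B3LYP-D3(BJ)/def2-SVP in the gas phase lies 0.9 kcal/mol over the calculated value and counts as a hit.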